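In `CC(C)(c1cccc(F)c1)[C:2]#[CH:8].Cl[B:7](Cl)[Cl:5]>>CC(C)(c1cccc(F)c1)/[C:2](=[CH:8]/[B:7](Cl)Cl)[Cl:5]`, C8-B7 and C2-Cl5 have to form and B7-Cl5 has to break. The step drawn here, read from left to right, is a haloboration of an alkyne, boron and the halogen adding to one side over four centres. Partner A is `[CH:8]#[C:2]C(C)(C)c1cccc(F)c1`, which bears C2 and C8, and partner B is `Cl[B:7](Cl)[Cl:5]`, which bears Cl5 and B7.

The two carbons of the triple bond carry different groups. C8 holds one hydrogen, and C2 holds a carbon with two methyl groups and a fluorophenyl ring. On the other partner, B7 holds three chlorines, and Cl5 is the one that has to cross from boron to C2, while C8 takes the boron. Four atoms take part in this exchange: C2, C8, B7 and Cl5. Do the two new bonds grow at one pace? How much of the old bond is gone when they do? And which way does charge run between the partners?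

Start with the geometry of the saddle point. How far apart are the reacting atoms there? The optimised structure has C8-B7 at 1.66 Å and C2-Cl5 at 2.52 Å and B7-Cl5 at 1.94 Å at the transition state, and it carries a single imaginary frequency of 193i cm-1. Beside these stand the distances in the finished molecule: C8-B7 at 1.54 Å at the product end of the path and C2-Cl5 at 1.75 Å.

How far has each bond come in terms of bonding? Bond orders are Wiberg bond orders in the IAO basis and charges are IAO charges, at B3LYP-D3(BJ)/def2-SVP. C8-B7 has made 68% of its change in bond order at the transition state, while C2-Cl5 has made 20% of its change in bond order. B7-Cl5 has made 35% of its change in bond order. Of the two new bonds, at the transition state, C8-B7 is further along than C2-Cl5.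

Where between the two ends does the saddle point lie? The three forming and breaking bonds have made 41% of their change in bond order on average at the transition state, and the saddle point is central.

Which bond carries the motion across the saddle point? C2-Cl5 makes up 83% of the stretching of the three forming and breaking bonds in the imaginary mode.

Which partner gives electrons? The frontier orbitals offer two routes: the gap from the HOMO of partner A to the LUMO of partner B at B3LYP-D3(BJ)/def2-SVP, 5.3 eV, is smaller than the gap from the HOMO of partner B to the LUMO of partner A at B3LYP-D3(BJ)/def2-SVP, 8.0 eV. Counted in charge, partner A has given up 0.40 e of charge at the transition state, and partner B has taken up 0.40 e of charge at the transition state. On the receiving carbon, the calculation has a charge of -0.03 e on C2 at the reactant end of the path and a charge of 0.22 e on C2 at the transition state. The crossing chlorine shows a charge of -0.03 e on Cl5 at the reactant end of the path and a charge of -0.18 e on Cl5 at the transition state.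

Now the energies. The level is M06-2X/def2-TZVP//B3LYP-D3(BJ)/def2-SVP in the gas phase, the energies are given in enthalpy and a barrier is counted from the complex of the two partners, unless something else is named. How high is the barrier? The climb comes out as a barrier of 17.3 kcal/mol above the complex of the two partners, in enthalpy at M06-2X/def2-TZVP//B3LYP-D3(BJ)/def2-SVP in the gas phase.

What does it cost to bend each partner into shape? The electronic distortion energy of partner A at B3LYP-D3(BJ)/def2-SVP in the gas phase, 19.9 kcal/mol, is smaller than that of partner B, 30.5 kcal/mol. Against that cost stands an electronic interaction energy of -45.0 kcal/mol between the two distorted partners at the transition state at B3LYP-D3(BJ)/def2-SVP in the gas phase.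

Where does the step end? The path closes with a reaction energy that comes to -11.7 kcal/mol between the minima at the two ends of the path, in enthalpy at M06-2X/def2-TZVP//B3LYP-D3(BJ)/def2-SVP in the gas phase.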